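How high is the barrier for `CC(=O)[CH:4]=[N+:5]=[N-:2].O=C(C(F)(F)F)[C:6]1=[CH:1]CCC1>>CC(=O)[C@@H:4]1[N:5]=[N:2][C@@:6]2(C(=O)C(F)(F)F)CCC[C@@H:1]12`, and how far does the number depend on the level of theory?

Let us begin with the bonds. C4-C1 forms and N2-C6 forms. C4-N5 drops to a single bond, and C1-C6 drops to a single bond. Now look at where these atoms sit. In `CC(=O)[CH:4]=[N+:5]=[N-:2]`, C4 is the diazo carbon and carries the acetyl group, N5 is the middle nitrogen and N2 the terminal one. In `O=C([C:6]1=[CH:1]CCC1)C(F)(F)F`, C6 and C1 are the two alkene carbons of a ring of five carbons, and C6 bears the ketone group with its trifluoromethyl group. In the product, C4, N5, N2, C6 and C1 make a new ring of five atoms, which shares C1-C6 with the carbocycle.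

As drawn, from left to right, this step is a 1,3-dipolar cycloaddition of a diazo compound to an alkene.

The saddle point of this step and the minima on both sides were optimised at B3LYP-D3(BJ)/def2-SVP, and each other level is a single point on those geometries. Two questions are open. How high is the barrier at the geometry's own level? And what do the other levels give on the same structures?

Before any number, a convention: unless something else is named, an energy here is an electronic energy at B3LYP-D3(BJ)/def2-SVP in the gas phase and a barrier is counted from the separated molecules. The step has a 7.0 kcal/mol barrier in electronic energy above the separated molecules at B3LYP-D3(BJ)/def2-SVP in the gas phase. The next single point gives a 17.5 kcal/mol barrier in electronic energy above the separated molecules at B3LYP/def2-SVP//B3LYP-D3(BJ)/def2-SVP in the gas phase. The remaining one brings a 14.1 kcal/mol barrier in electronic energy above the separated molecules at M06-2X/def2-TZVP//B3LYP-D3(BJ)/def2-SVP in the gas phase.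

Now the two ends of the step. The calculation assigns the whole step a -22.6 kcal/mol reaction energy in electronic energy between the separate, relaxed molecules of the two sides at B3LYP-D3(BJ)/def2-SVP in the gas phase. The next single point gives a -13.5 kcal/mol reaction energy in electronic energy between the separate, relaxed molecules of the two sides at B3LYP/def2-SVP//B3LYP-D3(BJ)/def2-SVP in the gas phase. The remaining one brings a -22.9 kcal/mol reaction energy in electronic energy between the separate, relaxed molecules of the two sides at M06-2X/def2-TZVP//B3LYP-D3(BJ)/def2-SVP in the gas phase.

What, then, is the size of each shift against the geometry's own level? Taking the levels in the same order, at B3LYP-D3(BJ)/def2-SVP, in electronic energy, the D3(BJ) dispersion term lowers the barrier, counted from the separated molecules, by 10.5 kcal/mol. For the remaining level, in electronic energy in the gas phase, the change from B3LYP-D3(BJ)/def2-SVP to M06-2X/def2-TZVP//B3LYP-D3(BJ)/def2-SVP raises the barrier, counted from the separated molecules, by 7.1 kcal/mol.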